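Question: which bonds change in the step `COC(=O)[CH:6]=[N+:4]=[N-:1].C/[N:9]=[CH:2]/CC(F)(F)F>>COC(=O)[C@H:6]1[N:4]=[N:1][N:9](C)[C@@H:2]1CC(F)(F)F`, and how high is its barrier?

The ring of reacting atoms at the saddle point has five atoms: C6, N4, N1, N9 and C2. The step drawn here, read from left to right, is a 1,3-dipolar cycloaddition of a diazo compound to an imine.

The diazo compound `COC(=O)[CH:6]=[N+:4]=[N-:1]` is a methyl ester. Its carbon C6 bears one hydrogen and the ester group, and the carbonyl carbon of that group is bonded directly to C6. C6 is doubly bonded to N4, and N4 is doubly bonded to N1, the end of the chain. As drawn, N4 carries a formal positive charge and N1 a formal negative charge. The imine `C/[N:9]=[CH:2]/CC(F)(F)F` has its double bond between C2 and N9. N9 bears a methyl group. C2 bears one hydrogen and a methylene group, and that methylene carbon carries a trifluoromethyl group.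

Two bonds form, and each links the two molecules. C6-C2 joins the diazo carbon to the imine carbon, and N1-N9 joins the end nitrogen of the diazo chain to the imine nitrogen. No bond breaks. C6-N4 drops to a single bond, and C2-N9 drops to a single bond. No bond within the ester group, the methyl group on N9 or the side chain on C2 changes.

The product `COC(=O)[C@H:6]1[N:4]=[N:1][N:9](C)[C@@H:2]1CC(F)(F)F` is a five-membered ring with no formal charges. The diazo compound supplies three of its atoms, C6, N4 and N1, and the imine supplies two, C2 and N9. The ring holds a chain of three nitrogens, with a double bond between N4 and N1. C6 now bears the ester group and one hydrogen, C2 bears its side chain and one hydrogen, and N9 has three single bonds, one of them to its methyl group. C6 and C2 are stereocentres, each with the configuration as drawn.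

Counted from the separated molecules; in this class two molecules meet at the saddle point; all at B3LYP-D3(BJ)/def2-SVP, geometries and harmonic frequencies too, as ideal gases at 298.15 K and 1 atm each. The Gibbs free energy of activation is the electronic barrier plus the changes in zero-point energy and thermal enthalpy, plus the entropy term, which is minus the temperature times the change in entropy. This reaction's barrier: 19.8 kcal/mol in electronic energy, 34.0 kcal/mol in free energy; the correction is +14.2 kcal/mol. By itself the entropy term is +13.4 kcal/mol: two molecules that moved freely are one unit at the saddle point, and that motion is now vibration. Over 54 counted reactions of the class: a median of +14.7 kcal/mol, +13.8 kcal/mol to +15.8 kcal/mol for four in five; here it lies inside that range. A margin of 1.1 kcal/mol around the electronic barrier plus 14.7 kcal/mol took in at least four in five of these reactions: keep it for a further reaction. 19.8 kcal/mol plus 14.7 kcal/mol makes 34.5 kcal/mol; computed: 34.0 kcal/mol; the gap, 0.5 kcal/mol, lies inside the margin.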